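Let me start from what is drawn: `C/[C:5](C(=O)C(F)(F)F)=[S+:8]\[O-:9].C[C:3]#[C:4]CO>>C[C@@:5]1(C(=O)C(F)(F)F)[S:8][O:9][C:4](CO)=[C:3]1C`. C5 carries a methyl group and a carbonyl group, and that carbonyl carbon bears a trifluoromethyl group. S8 is doubly bonded to C5. S8 has a formal positive charge, and O9 on it has a formal negative charge. In the other molecule, C3 carries a methyl group. C4 carries a hydroxymethyl group, and C3-C4 is a triple bond.

The step drawn here, read from left to right, is a 1,3-dipolar cycloaddition of a sulfine (a thiocarbonyl oxide) to an alkyne. This sulfine has two forms, and this step starts from the one with the larger group on carbon across from the oxygen; its barrier and reaction energy count from that form alone.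

Now I count the changes. C5-C3 forms. O9-C4 forms. Those are two new bonds. C5-S8 drops to a single bond. C3-C4 is drawn as a double bond in the product. The product has a ring of five atoms: C5, S8, O9, C4 and C3. In the transition state, the reacting atoms also form a ring of five atoms.

So what is the barrier of this saddle point? How high is it? Which kind of energy do I quote? And how far does the number move with the level?

I fix my convention before I quote anything: here the level is ωB97M-V/def2-TZVP//B3LYP-D3(BJ)/def2-SVP in the gas phase, energies are told in electronic energy and a barrier is measured from the separated molecules, save where something else is named. On that footing, the calculation gives a barrier that comes to 21.7 kcal/mol above the separated molecules, in electronic energy at ωB97M-V/def2-TZVP//B3LYP-D3(BJ)/def2-SVP in the gas phase.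

I go through the kinds of energy one at a time. Zero-point energy is my first stop. With it I arrive at a barrier that comes to 23.4 kcal/mol above the separated molecules, in electronic energy with zero-point energy at ωB97M-V/def2-TZVP//B3LYP-D3(BJ)/def2-SVP in the gas phase. Going from electronic energy to electronic energy with zero-point energy at B3LYP-D3(BJ)/def2-SVP in the gas phase raises the barrier, counted from the separated molecules, by 1.7 kcal/mol.

Enthalpy is my next stop. Here I arrive at a barrier that comes to 22.3 kcal/mol above the separated molecules, in enthalpy at ωB97M-V/def2-TZVP//B3LYP-D3(BJ)/def2-SVP in the gas phase. Going from electronic energy to enthalpy at B3LYP-D3(BJ)/def2-SVP in the gas phase moves the barrier, counted from the separated molecules, by 0.6 kcal/mol: the two values count as about the same.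

Then free energy. The harmonic treatment gives a barrier that comes to 39.2 kcal/mol above the separated molecules, in free energy (harmonic, 1 atm) at ωB97M-V/def2-TZVP//B3LYP-D3(BJ)/def2-SVP in the gas phase. Going from electronic energy to free energy (harmonic, 1 atm) at B3LYP-D3(BJ)/def2-SVP in the gas phase raises the barrier, counted from the separated molecules, by 17.5 kcal/mol. I switch the treatment of the low modes and have a barrier that comes to 38.6 kcal/mol above the separated molecules, in free energy (low modes after Grimme, 1 atm) at ωB97M-V/def2-TZVP//B3LYP-D3(BJ)/def2-SVP in the gas phase.

One choice remains. The standard state is the agreed concentration at which each dissolved species is counted when its free energy is stated. I take the harmonic treatment again, now in the other standard state, and have a barrier that comes to 37.3 kcal/mol above the separated molecules, in free energy (harmonic, 1 M) at ωB97M-V/def2-TZVP//B3LYP-D3(BJ)/def2-SVP in the gas phase. Keeping that standard state, I switch the low modes again and have a barrier that comes to 36.7 kcal/mol above the separated molecules, in free energy (low modes after Grimme, 1 M) at ωB97M-V/def2-TZVP//B3LYP-D3(BJ)/def2-SVP in the gas phase.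

Now the levels, on unchanged geometries. On the geometries optimised at B3LYP-D3(BJ)/def2-SVP, the saddle point's and those of the minima on both sides, the barrier in electronic energy above the separated molecules in the gas phase comes to 9.8 kcal/mol at B3LYP-D3(BJ)/def2-SVP, 13.4 kcal/mol at M06-2X/6-31G(d), 22.7 kcal/mol at M06-2X/def2-TZVP, 9.4 kcal/mol at PBE0-D3(BJ)/def2-SVP and 21.7 kcal/mol at ωB97M-V/def2-TZVP. I take each shift against the level of the geometry. The first is this: going from B3LYP-D3(BJ)/def2-SVP to M06-2X/6-31G(d)//B3LYP-D3(BJ)/def2-SVP, in electronic energy in the gas phase, raises the barrier, counted from the separated molecules, by 3.6 kcal/mol. Then, going from B3LYP-D3(BJ)/def2-SVP to M06-2X/def2-TZVP//B3LYP-D3(BJ)/def2-SVP, in electronic energy in the gas phase, raises the barrier, counted from the separated molecules, by 12.9 kcal/mol. Finally, going from B3LYP-D3(BJ)/def2-SVP to PBE0-D3(BJ)/def2-SVP//B3LYP-D3(BJ)/def2-SVP, in electronic energy in the gas phase, moves the barrier, counted from the separated molecules, by 0.4 kcal/mol: the two values count as about the same.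

Where does the step lead? The step has a reaction energy of -41.5 kcal/mol between the minima at the two ends of the path, in electronic energy at ωB97M-V/def2-TZVP//B3LYP-D3(BJ)/def2-SVP in the gas phase. The path shows a reaction energy of -44.9 kcal/mol between the minima at the two ends of the path, in electronic energy at B3LYP-D3(BJ)/def2-SVP in the gas phase.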